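`CC(C)C[C:10]1=[C:6](Cl)[C:7](=[O:1])[C:2](=[O:5])[O:4]1`

O4-C2 and C2-C7 are the two bonds that have to break in this reaction, labelled on its reacting atoms: `CC(C)C[C:10]1=[C:6](Cl)[C:7](=[O:1])[C:2](=[O:5])[O:4]1>>CC(C)C[C:10]([C:6](Cl)=[C:7]=[O:1])=[O:4].[C-:2]#[O+:5]`. As drawn, from left to right, this step is a loss of carbon monoxide from a furan-2,3-dione to an alpha-oxoketene. No new pair of atoms is joined: every pair bonded on the product side is already bonded in the reactant. The reactant is a five-membered ring of four carbons and one oxygen. In it, O4 links C2 to C10. C2 carries O5 as a carbonyl oxygen and is bonded to C7, which carries O1 as a further carbonyl oxygen. C10 and C6 share the double bond of the ring. C6 carries a chlorine atom, and C10 carries an isobutyl group. Cutting O4-C2 and C2-C7 takes C2 out of the ring with O5 attached, and these two atoms are the carbon monoxide molecule on the product side. C2-O5 rises to a triple bond, drawn with a formal negative charge on C2 and a formal positive charge on O5. The other product is an open chain. O4-C10 rises to a double bond, and C10 is a ketone carbon. C6-C10 drops to a single bond. C7-C6 rises to a double bond, and C7 now has two double bonds, one to C6 and one to O1. Only the level of the energy changes: the geometries are those of B3LYP-D3(BJ)/def2-SVP; the comparison is of electronic energies in the gas phase; a reaction energy is the difference between the separate, relaxed molecules of the two sides. At B3LYP/def2-SVP this step's reaction energy is 22.5 kcal/mol; at B3LYP-D3(BJ)/def2-SVP it is 26.2 kcal/mol, a shift of +3.7 kcal/mol. In this class, with 350 steps counted, the shift has a median of +3.0 kcal/mol, eight of ten from +2.6 kcal/mol to +3.2 kcal/mol; among those counted, this step lies over that span. For a further step of this class, the reaction energy at B3LYP-D3(BJ)/def2-SVP is estimated as the one at B3LYP/def2-SVP plus 3.0 kcal/mol, with a margin of 0.4 kcal/mol, that span's farthest reach from its median; it is the shift's spread that the margin measures: how near either level comes to the true value is another matter. Worked on this step, 22.5 kcal/mol plus 3.0 kcal/mol makes 25.5 kcal/mol, against 26.2 kcal/mol at B3LYP-D3(BJ)/def2-SVP, a gap of 0.7 kcal/mol, outside the margin.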